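The bonds to make and break in `COC(=O)[c:8]1c(=O)o[cH:3][cH:6][cH:5]1.CS/[CH:9]=[CH:4]/C>>COC(=O)[C@@:8]12C(=O)O[C@@H:3]([CH:6]=[CH:5]1)[C@H:4](C)[C@H:9]2SC`, by their labels: C8-C9 forms, and C3-C4 forms. No bond breaks outright. The step drawn here, read from left to right, is a Diels-Alder reaction of a 2-pyrone with an alkene. Four further bonds change order.

The pyrone `COC(=O)[c:8]1[cH:5][cH:6][cH:3]oc1=O` is a six-membered ring of five carbons and one oxygen. The ring oxygen is bonded to C3 and to the lactone carbonyl carbon, and that carbonyl carbon is bonded to C8. Round the other way, C8 connects through C5 and C6 to C3. As drawn, the ring holds two carbon-carbon double bonds, C8-C5 and C6-C3, linked by C5-C6. C8 carries the methyl ester group and no hydrogen, while C5, C6 and C3 carry one hydrogen each.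

The alkene `C/[CH:4]=[CH:9]/SC` has a single double bond, C9-C4, with its two substituents trans. C9 carries a methylthio group and one hydrogen, and C4 carries a methyl group and one hydrogen.

C8 bonds to C9, joining the ester-bearing ring carbon to the sulfur-bearing alkene carbon. C3 bonds to C4, joining the ring carbon next to oxygen to the methyl-bearing alkene carbon. C8-C5 drops to a single bond. C6-C3 drops to a single bond. C9-C4 drops to a single bond. C5-C6 rises to a double bond.

The product `COC(=O)[C@:8]12[CH:5]=[CH:6][C@H:3](OC1=O)[C@H:4](C)[C@H:9]2SC` has a new six-membered carbon ring, C8, C9, C4, C3, C6, C5, spanned by the lactone link from C8 to C3, and C8, C3, C4 and C9 are stereocentres as drawn.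

Both barriers count from the separated molecules, at B3LYP-D3(BJ)/def2-SVP in the gas phase, with geometries and harmonic frequencies of that level; in this class two molecules meet at the saddle point. Vibrations keep half a quantum each even at absolute zero: the zero-point energy; its change on the way to the saddle point goes into the barrier. 9.1 kcal/mol in electronic energy, 10.8 kcal/mol with zero-point energy: a correction of +1.7 kcal/mol. 34 reactions counted for the class: a median correction of +1.5 kcal/mol, four in five between +1.3 kcal/mol and +1.7 kcal/mol. Adding 1.5 kcal/mol to the electronic barrier of each of these reactions gave the one with zero-point energy to within 0.2 kcal/mol in at least four cases in five: the margin to keep. For this reaction the sum is 10.6 kcal/mol, the computed barrier 10.8 kcal/mol: a gap of 0.2 kcal/mol, inside the margin.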